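As drawn in `C[N-:4][N+:8]#[C:3]C(F)(F)F.c1ccc(C[C:6]#[CH:9])nc1>>C[n:4]1[n:8][c:3](C(F)(F)F)[cH:9][c:6]1Cc1ccccn1`, the reacting atoms carry a trifluoromethyl group on C3, a methyl group on N4, a methylene group on C6 and a hydrogen on C9. The step drawn here, read from left to right, is a 1,3-dipolar cycloaddition of a nitrile imine to an alkyne. The nitrile imine `C[N-:4][N+:8]#[C:3]C(F)(F)F` supplies a chain of three reacting atoms: N4 bears the formal negative charge and the methyl group, N8 bears the formal positive charge and has no substituent, and C3 is joined to N8 by a triple bond and bears the trifluoromethyl group. The alkyne `[CH:9]#[C:6]Cc1ccccn1` supplies C6 and C9, joined by a carbon-carbon triple bond. C9 is the end of the alkyne. The methylene group on C6 links it to a pyridine ring, at the ring carbon next to the ring nitrogen. The product `C[n:4]1[n:8][c:3](C(F)(F)F)[cH:9][c:6]1Cc1ccccn1` is one molecule, with a pyrazole ring made up of N4, N8, C3, C9 and C6. Two bonds are new on this side. C3-C9 forms between the carbon bearing the trifluoromethyl group and the end of the alkyne. N4-C6 forms between the nitrogen bearing the methyl group and the alkyne carbon bearing the methylene group. No bond breaks as drawn: C3-N8 and C9-C6, each triple on the reactant side, remain as bonds of the ring. The product is drawn with no formal charges. All energies are electronic energies in the gas phase; the two levels differ in how the energy is computed, not in the structures: the geometries are those of B3LYP-D3(BJ)/def2-SVP; each reaction energy is taken between the separate, relaxed molecules of the two sides. This step's reaction energy is -119.3 kcal/mol at B3LYP-D3(BJ)/def2-SVP and -109.3 kcal/mol at B3LYP-D3(BJ)/def2-TZVP: the reaction energy shifts by +10.0 kcal/mol. For this class (384 counted steps), the median shift is +8.7 kcal/mol and eight of ten fall between +7.9 kcal/mol and +10.2 kcal/mol; this step, one of those counted, lies inside that span. With a further step of this class in hand, add 8.7 kcal/mol to its reaction energy at B3LYP-D3(BJ)/def2-SVP to estimate the one at B3LYP-D3(BJ)/def2-TZVP; 1.5 kcal/mol is the margin (how far that span reaches from its median); such a margin covers the move from one level to the other and says nothing of the error left at the second. Applied to this step, the rule turns -119.3 kcal/mol into -110.6 kcal/mol (plus 8.7 kcal/mol); the value computed at B3LYP-D3(BJ)/def2-TZVP is -109.3 kcal/mol; the difference, 1.3 kcal/mol, is inside the margin.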